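`CCC/[C:6](=[N:4]\C)[O:9][c:2]1ccccc1>>CCC[C:6]([N:4](C)[c:2]1ccccc1)=[O:9]`

`C/[N:4]=[C:6](\C(F)(F)F)[O:9][c:2]1ccccc1>>C[N:4]([C:6](C(F)(F)F)=[O:9])[c:2]1ccccc1`

Taken from left to right as drawn, the one reaction is a Chapman rearrangement and so is the other.

One group separates the two structures: C6 carries a propyl group in the propyl member and a trifluoromethyl group in the trifluoromethyl member. On the left-hand side of each stands an imidate: O9 on C6 holds the phenyl ring through its carbon C2, and N4, joined to C6, bears a methyl group. On the right-hand side of each stands a tertiary amide, with the phenyl ring and the methyl group both on N4. The right-hand side has a bond that the left-hand side lacks, C2-N4, and C2-O9 is gone. C6-N4 drops to a single bond and O9-C6 rises to a double bond. The changed group sits on C6 on each side, on an atom whose bonds change and right next to N4 and O9. Between C6 and C2 stands O9 on the left-hand side and N4 on the right-hand side.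

Either member's reaction energy is a difference between the reactant and the product, each at its lowest located minimum: right-hand side less left-hand side; a difference of 1.0 kcal/mol or less is too close to call; above that, the lower reaction energy is the more negative or less positive one; the reaction energies compared are electronic ones, from the single level B3LYP-D3(BJ)/def2-SVP; the structures of reactants and products were optimised once, in the gas phase, and both media use them.

The propyl member has a reaction energy of -21.9 kcal/mol in the gas phase, the trifluoromethyl member one of -21.7 kcal/mol: a difference of 0.2 kcal/mol, too close to call.

Taken in a conductor-like polarizable continuum model of acetonitrile, the reaction energy is -22.9 kcal/mol in the propyl member's case and -24.7 kcal/mol in the trifluoromethyl member's; the two differ by 1.8 kcal/mol, with the trifluoromethyl member the lower.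

Run the trifluoromethyl member's reaction forwards and the propyl member's backwards, on paper: the energy of that exchange is the trifluoromethyl member's reaction energy less the propyl member's.

As the medium changes, the propyl member's reaction energy shifts by -1.0 kcal/mol, the trifluoromethyl member's by -3.0 kcal/mol; the difference reads +0.2 kcal/mol in the gas phase and -1.8 kcal/mol in the conductor-like model of acetonitrile and so changes by 2.0 kcal/mol.

From 132 reactions of this class 178 pairs were formed and counted: the median sizes are 1.3 kcal/mol for the shift of a reaction energy and 0.3 kcal/mol for the change of a difference; in eight pairs out of ten the change stays at 0.9 kcal/mol or less; for the 67 pairs that can be ranked in the gas phase, the ranking in the conductor-like model of acetonitrile is the same in 47, reversed in 1 and too close to call in 19; this pair was itself counted.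

Looking ahead to the next pair of this class, estimate the difference in the conductor-like model of acetonitrile by the one in the gas phase; eight times out of ten the two lie within 0.9 kcal/mol; the ranking is kept in 47 of 67 ranked pairs; one reaction energy alone shifts by 1.3 kcal/mol in the median, at least double the 0.3 kcal/mol of a difference; what is measured is the change of medium, not the error of the continuum model.

The rule, applied to this pair, misses by 2.0 kcal/mol, outside the 0.9 kcal/mol allowed; the call is too close in the gas phase; in the conductor-like model of acetonitrile the lower reaction energy belongs to the trifluoromethyl member.

How often such an estimate holds was counted on some computed cases of the class; for further cases it may hold less often.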